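`O=[C:9]1[CH:7]=[C:4](C(F)(F)F)[C@@H:2]1c1ccoc1`

A trifluoromethyl group sits on C4 and a furan ring sits on C2, bonded through a ring carbon that is not next to the ring oxygen, in this reaction: `O=[C:9]1[CH:7]=[C:4](C(F)(F)F)[C@@H:2]1c1ccoc1>>O=[C:9]=[CH:7]/[C:4](C(F)(F)F)=[CH:2]/c1ccoc1`. As drawn, from left to right, this step is an electrocyclic ring opening of a cyclobutenone to a vinylketene.

On the left stands a four-membered ring of C9, C7, C4 and C2. C9 is the ketone carbon, with its oxygen doubly bonded outside the ring and with C7 and C2 as its ring neighbours. C7 carries one hydrogen and is joined to C4 by the ring double bond. C2 also carries one hydrogen and is a drawn stereocentre, with four different partners: that hydrogen, the furan ring, C4 and C9. On the right stands an open chain. One end of it is the ketene unit, where oxygen, C9 and C7 are joined by two double bonds. C4 links that unit to C2, an alkene carbon that bears the furan ring. The bond that breaks is C9-C2, and no new link appears between atoms that stood unbonded. C9-C7 rises to a double bond. C4-C2 rises to a double bond, and on this side C2 is no stereocentre. C7-C4 drops to a single bond.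

The comparison is of electronic energies in the gas phase; reaction energies are differences between the minima at the two ends of the path; one set of geometries, optimised at B3LYP-D3(BJ)/def2-SVP, serves both levels. This step's reaction energy is -7.0 kcal/mol at B3LYP-D3(BJ)/def2-SVP and -8.4 kcal/mol at B3LYP-D3(BJ)/def2-TZVP; that is a shift of -1.4 kcal/mol. Within the class, over 127 counted steps, the shift has its median at -1.7 kcal/mol; -2.2 kcal/mol to -1.0 kcal/mol holds eight of ten; among those counted, this step lies inside that span. For a further step of this class, its reaction energy at B3LYP-D3(BJ)/def2-SVP less 1.7 kcal/mol stands for the one at B3LYP-D3(BJ)/def2-TZVP, allowing 0.7 kcal/mol (how far that span reaches from its median); that margin is on the change of level alone. Worked on this step, -7.0 kcal/mol less 1.7 kcal/mol makes -8.7 kcal/mol, where B3LYP-D3(BJ)/def2-TZVP gives -8.4 kcal/mol; the two values lie 0.3 kcal/mol apart, inside the margin.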